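Which groups sit on the reacting atoms? In `CC(=O)C(C)(C)[C:3]#[CH:5]` the alkyne end C5 is terminal and bears one hydrogen, while C3 bears a quaternary carbon, and that carbon carries two methyl groups and an acetyl group. In `C[S:9][OH:6]` S9 bears a methyl group and O6, and O6 bears H6, the one hydrogen of the acid.

What is the step as drawn? It is `CC(=O)C(C)(C)[C:3]#[CH:5].C[S:9][OH:6]>>CC(=O)C(C)(C)/[CH:3]=[CH:5]/[S@@:9](C)=[O:6]`. The step drawn here, read from left to right, is a syn addition of a sulfenic acid to an alkyne over five centres, giving the vinyl sulfoxide.

Which bonds change? Two bonds form and one breaks: O6-H6 breaks, C3-H6 forms and C5-S9 forms.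

Which alkyne carbon takes which atom? C3, the substituted end, takes H6, and C5, the terminal end, takes S9.

What is new in `CC(=O)C(C)(C)/[CH:3]=[CH:5]/[S@@:9](C)=[O:6]`? C3-C5 is drawn as a double bond, with H6 and S9 on the same side of it. S9 is a stereocentre as drawn, bearing C5, its methyl group and O6, and O6 is now drawn doubly bound to sulfur.

The geometries come from B3LYP-D3(BJ)/def2-SVP; the barriers, electronic energies in the gas phase, count from the separated molecules. At M06-2X/def2-TZVP this step's barrier is 15.0 kcal/mol, at ωB97M-V/def2-TZVP 14.3 kcal/mol: a move by -0.7 kcal/mol. In its class 338 steps are computed alike, median move -0.6 kcal/mol; eight of ten moves range from -1.1 kcal/mol to -0.3 kcal/mol: this step lies inside that span. What carries over to a next step computed alike is the barrier at M06-2X/def2-TZVP plus the class's median, with an allowance of 0.5 kcal/mol, as an estimate of the barrier at ωB97M-V/def2-TZVP: of the steps counted, eight of ten or more bear that out. The bare distance between this step's two barriers is 0.7 kcal/mol; the median puts the sum at 14.4 kcal/mol, a distance of 0.1 kcal/mol: within the allowance. This step is one of the 338 steps counted.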